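In the alcohol `[CH3:6][OH:8]`, C6 bears three hydrogens, one of them H6, and O8 bears the hydroxyl hydrogen H8. In the imine `C[C:7](C)=[N:3]c1c(F)c(F)c(F)c(F)c1F`, C7 carries two methyl groups and a double bond to N3, and N3 is bonded to one carbon of a six-membered ring whose other five carbons each carry a fluorine. The step as drawn is `[CH3:6][OH:8].C[C:7](C)=[N:3]c1c(F)c(F)c(F)c(F)c1F>>[CH2:6]=[O:8].C[CH:7](C)[NH:3]c1c(F)c(F)c(F)c(F)c1F`. As drawn, from left to right, this step is an uncatalysed transfer of two hydrogens from an alcohol to an imine.

H6 moves from carbon to carbon and H8 moves from oxygen to nitrogen. Two bonds form, H6-C7 and H8-N3, and two break, H6-C6 and O8-H8. C6-O8 rises to a double bond, and C7-N3 drops to a single bond. The drawn products have C6 and O8 in a carbonyl group, while C7 now carries the former H6 and N3 carries the former H8. The saddle point and the minima on both sides were optimised at B3LYP-D3(BJ)/def2-SVP in the gas phase, and every other level here is a single point on those geometries. How high is the barrier of this step at the level of the geometry? What do the two single-point levels give, and how far does each differ from that first number?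

Barriers are counted from the separated molecules; unless something else is named they are given in electronic energy, in the gas phase, at B3LYP-D3(BJ)/def2-SVP. For the saddle point, the calculation arrives at a 23.5 kcal/mol barrier in electronic energy above the separated molecules at B3LYP-D3(BJ)/def2-SVP in the gas phase. The first single-point level yields a 32.9 kcal/mol barrier in electronic energy above the separated molecules at B3LYP/6-31G(d)//B3LYP-D3(BJ)/def2-SVP in the gas phase. The second single-point level yields a 26.3 kcal/mol barrier in electronic energy above the separated molecules at B3LYP-D3(BJ)/6-31G(d)//B3LYP-D3(BJ)/def2-SVP in the gas phase.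

Now the two sides of the step. The relaxed molecules are separated by a reaction energy of -2.3 kcal/mol in electronic energy between the separate, relaxed molecules of the two sides at B3LYP-D3(BJ)/def2-SVP in the gas phase. The first single-point level yields a reaction energy of -0.5 kcal/mol in electronic energy between the separate, relaxed molecules of the two sides at B3LYP/6-31G(d)//B3LYP-D3(BJ)/def2-SVP in the gas phase. The second single-point level yields a reaction energy of -1.2 kcal/mol in electronic energy between the separate, relaxed molecules of the two sides at B3LYP-D3(BJ)/6-31G(d)//B3LYP-D3(BJ)/def2-SVP in the gas phase.

How far, then, does each single-point barrier stand from the barrier at the level of the geometry? Set against B3LYP-D3(BJ)/def2-SVP, B3LYP/6-31G(d)//B3LYP-D3(BJ)/def2-SVP raises the barrier, counted from the separated molecules, by 9.4 kcal/mol, both in electronic energy in the gas phase. For the second single-point level, set against B3LYP-D3(BJ)/def2-SVP, B3LYP-D3(BJ)/6-31G(d)//B3LYP-D3(BJ)/def2-SVP raises the barrier, counted from the separated molecules, by 2.9 kcal/mol, both in electronic energy in the gas phase. Outside that comparison, ωB97M-V/def2-TZVP, which benchmarks usually find more accurate, gives this step a barrier of 34.8 kcal/mol on the same geometries.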